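`[BH3-:3][NH3+:5].COC(=O)C[N:8]=[C:4](C)C>>[BH2:3][NH2:5].COC(=O)C[NH:8][CH:4](C)C`

`[BH3-:3][NH3+:5].CC(C)[N:8]=[C:4](C)C>>[BH2:3][NH2:5].CC(C)[NH:8][CH:4](C)C`

One class holds both reactions shown: taken from left to right as drawn, either one is a transfer of two hydrogens from an amine borane to an imine.

The (methoxycarbonyl)methyl member and the isopropyl member differ in one group, the one on N8: a (methoxycarbonyl)methyl group in the former and an isopropyl group in the latter. On the left-hand side of each reaction stand two molecules: the amine borane, in which B3 carries H3 and N5 carries H5, and an imine with a double bond between C4 and N8. This amine borane is the same in both members. On the right-hand side stand a boron-nitrogen molecule, which has neither H5 nor H3, and an amine, in which N8 carries the former H5 and C4 carries the former H3. Two bonds that the left-hand side does not have appear on the right: H5-N8 and H3-C4 form. Two are gone: H5-N5 and B3-H3 break. C4-N8 drops to a single bond. The varied group stands on N8 on both sides, and so on an atom whose bonds change, attached through one of its carbon atoms. In the (methoxycarbonyl)methyl member, that carbon is a methylene carbon, and the ester group lies one atom further off. In the isopropyl member, that carbon bears two methyl groups.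

Both reaction energies are defined alike: the difference between the separate, relaxed molecules of the two sides, with the left-hand side subtracted; only the level changes; the reaction energies stay electronic and in the gas phase; a difference of 1.0 kcal/mol or less is too close to call; above that, the lower reaction energy is the more negative or less positive one; structures are not part of the comparison: reactants and products are those optimised at B3LYP-D3(BJ)/def2-SVP for both levels.

Taken at B3LYP/def2-SVP, the reaction energy is -27.8 kcal/mol in the (methoxycarbonyl)methyl member's case and -24.9 kcal/mol in the isopropyl member's: the (methoxycarbonyl)methyl member is lower in reaction energy by 2.9 kcal/mol.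

At B3LYP-D3(BJ)/def2-SVP, -27.9 kcal/mol is computed as the reaction energy of the (methoxycarbonyl)methyl member, -25.7 kcal/mol as that of the isopropyl member; the two differ by 2.2 kcal/mol, with the (methoxycarbonyl)methyl member the lower.

The isopropyl member's reaction energy less the (methoxycarbonyl)methyl member's equals the energy of an exchange on paper, in which the isopropyl member's reaction runs forwards and the (methoxycarbonyl)methyl member's backwards.

Putting B3LYP-D3(BJ)/def2-SVP in place of B3LYP/def2-SVP shifts the (methoxycarbonyl)methyl member's reaction energy by -0.1 kcal/mol and the isopropyl member's by -0.8 kcal/mol; that takes the difference from +2.9 kcal/mol to +2.2 kcal/mol: a change of 0.7 kcal/mol.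

Within the class (151 counted pairs from 125 reactions), 0.2 kcal/mol is the median size of a difference's change, 0.3 kcal/mol that of a reaction energy's shift; in eight pairs out of ten the change is 0.7 kcal/mol or less; 97 pairs can be ranked at B3LYP/def2-SVP, and at B3LYP-D3(BJ)/def2-SVP the ranking is unchanged in 89, reversed in none and lost, as too close, in 8; this pair is part of that count.

For a pair of the class that was not counted, the difference at B3LYP/def2-SVP is kept as the estimate at B3LYP-D3(BJ)/def2-SVP, with 0.7 kcal/mol either way covering eight cases out of ten; of the 97 ranked pairs the ranking survives in 89; for a single reaction energy the median shift is 0.3 kcal/mol, above the difference's 0.2 kcal/mol yet under two times that; the counts compare one setting with the other and give no verdict on either level.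

For this pair the rule is off by 0.7 kcal/mol, a miss within the 0.7 kcal/mol that covers eight pairs in ten; the ranking is the same both times: the (methoxycarbonyl)methyl member lies lower at B3LYP/def2-SVP and at B3LYP-D3(BJ)/def2-SVP.

How often such an estimate holds was counted on some computed cases of the class; for further cases it may hold less often.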